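`F[C:1]1=[CH:2][CH2:6][N:4]=[N:3][C@H:8]1c1ccccc1`

Notes for later, working from the drawing alone. Two carbons hold the nitrogens in this ring. C8 carries a phenyl group and one hydrogen, and C6 is a methylene with two hydrogens and no other group. Next to C8 stands C1, which carries the fluorine. Next to C6 stands C2, which carries one hydrogen. So the two substituents sit on neighbouring ring carbons, C1 and C8, and the other side of the ring has hydrogens alone.

The whole step as drawn: `F[C:1]1=[CH:2][CH2:6][N:4]=[N:3][C@H:8]1c1ccccc1>>F/[C:1]([CH:2]=[CH2:6])=[CH:8]/c1ccccc1.[N:4]#[N:3]`.

The step drawn here, read from left to right, is a retro-Diels-Alder loss of dinitrogen from a 3,6-dihydropyridazine to a diene.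

Now the account, atom by atom. The reactant `F[C:1]1=[CH:2][CH2:6][N:4]=[N:3][C@H:8]1c1ccccc1` is a six-membered ring. Walking round it gives C1, C2, C6, N4, N3, C8 and back to C1. It has two double bonds as drawn, C1-C2 and N3-N4, and every other ring bond is single. C8 is a stereocentre, with phenyl, hydrogen, N3 and C1 as its four neighbours.

On the right stand two molecules: the open-chain diene `C=C/C(F)=C\c1ccccc1` and dinitrogen, `N#N`.

Two bonds break: C6-N4 and C8-N3. Those two cuts open the ring and release N3 and N4 as one molecule. No bond forms between atoms that were unbonded in the reactant; the rest of the change is a reshuffling along bonds already there. C6-C2 rises to a double bond. C1-C8 rises to a double bond. C2-C1 drops to a single bond. N3-N4 goes from the double bond of the ring to the triple bond of dinitrogen.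

Reading the carbon chain of the diene from one end: C6, a terminal methylene, then C2, then C1 with its fluorine, then C8 with its phenyl group and hydrogen. C8 is no longer a stereocentre, being a double-bond carbon now. Both substituents stay on the atoms they started on, and no hydrogen moves: C6 keeps two, C2 one, C8 one.

The two breaking bonds differ as drawn: C6-N4 ends at the methylene, C8-N3 at the carbon with the phenyl group. So the question for the path: how far have these two bonds come at the saddle point, and where does that stand among steps of this kind?

Energies are electronic, at B3LYP-D3(BJ)/def2-SVP in the gas phase, counted from the minimum at the reactant end of the path; how far a bond has come means the share made of its change in Wiberg bond order between the path's two ends.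

8.2 kcal/mol is the barrier, -34.6 kcal/mol the reaction energy.

The saddle point in numbers: C6-N4 1.68 Å (bond order 0.70) and C8-N3 1.99 Å (bond order 0.50).

The 337 steps of its class, computed alike, have a median of 39% for how far the two breaking bonds have come at the saddle point, and eight of ten lie between 35% and 41%; here it is 37% on the mean: this step lies inside that span.

These steps split at their median reaction energy, -31.5 kcal/mol: the more downhill half has its saddle points at a median of 38%, the other half at 39%: within a point of each other: in this class the two halves do not part; this step is of the more downhill half.

Beside two other classes computed alike, from the most downhill on, each with its median reaction energy and the median of how far the bonds have come at its saddle points: a 1,3-dipolar cycloaddition of an azomethine ylide to an alkene, 263 steps: -43.1 kcal/mol, 26%; this step's class, 337 steps: -31.5 kcal/mol, 39%; a [2+2] cycloreversion of a 4-alkylidene beta-lactone to two ketenes, 54 steps: +24.5 kcal/mol, 57%.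

On a next step of this step's class allow for 4 points to either side of the class's median: eight of ten or more of its steps lie within that.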